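The forecaster thought first of a four-centre exchange when it saw `[H]/N=[C:4](\[NH2:3])[CH2:1][C:6](=C)C` set beside `N=[C:4]=[CH2:1]` and `C=[C:6](C)[NH2:3]`. The drawn structures show what has to happen. The amino nitrogen N3 is bonded to the amidine carbon C4 in the reactant and to the alkene carbon C6 in the enamine fragment. The methylene carbon C1 is joined to both C4 and C6 at the start and stays with C4 alone. The reacting atoms N3, C4, C1 and C6 form a ring of four atoms at the transition state.

The forecaster reasoned that such an arrangement would lack the relief of a wider pericyclic path, and it expected a barrier above those of ordinary sigmatropic or retro-ene steps. It thought that the methyl-bearing alkene carbon would give the new bond to nitrogen scant electronic help. The departure of nitrogen from the amidine carbon was thought to be eased by the imine nitrogen, which should take up density as the cumulated product develops. In the forecaster's view the cumulene formation and the rigid geometry would keep the barrier large.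

On geometry, the forecaster argued that carbon-carbon bonds in four-centre transition states should break at a long distance. The new bond to nitrogen was expected to be somewhat shorter than the breaking one, since the forecaster judged that it would have to be developed enough to pay for the bonds being lost. The forecaster concluded that a transition state with one bond forming as another breaks would lie centrally between the two ends of the path.

The geometry comes before any energy. The optimised saddle point has C6-N3 measuring 1.60 Å at the transition state, against C6-N3 measuring 1.39 Å at the product end of the path. For this distance, the blind forecast of 1.98 Å for C6-N3 at the transition state was 0.38 Å too long. The carbon-carbon bond starts with C1-C6 measuring 1.51 Å at the reactant end of the path, and the saddle point shows C1-C6 measuring 1.91 Å at the transition state. The forecast of 2.10 Å for C1-C6 was 0.19 Å too long. The third bond of the ring, which links nitrogen to the amidine carbon, goes from C4-N3 measuring 1.38 Å at the reactant end of the path to C4-N3 measuring 1.53 Å at the transition state.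

How far each bond has come is a matter of bond orders; charges are IAO charges and bond orders are Wiberg bond orders in the IAO basis, at B3LYP-D3(BJ)/def2-SVP. In the calculation, C6-N3 stands at 66% of its change in bond order at the transition state, while C1-C6 stands at 43% of its change in bond order. Further, C4-N3 stands at 29% of its change in bond order. As a mean, the three forming and breaking bonds have made 46% of their change in bond order on average. Concerning the position of the saddle point, the blind forecast that the transition state would be central holds: this is a central transition state. About the course of the path, the path runs in one stage, and along the path C4-N3 lags behind C6-N3.

The charges can be followed atom by atom. N3 carries -0.50 e on N3 at the reactant end of the path and -0.28 e on N3 at the transition state. C1 carries -0.27 e on C1 at the reactant end of the path and -0.42 e on C1 at the transition state.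

The energies remain, and their convention is stated once: energies are given in electronic energy at ωB97M-V/def2-TZVP//B3LYP-D3(BJ)/def2-SVP in the gas phase, unless something else is named, and a barrier is counted from the minimum at the reactant end of the path. The fragmentation comes with a reaction energy in electronic energy between the minima at the two ends of the path at ωB97M-V/def2-TZVP//B3LYP-D3(BJ)/def2-SVP in the gas phase that comes to 35.3 kcal/mol. The calculation finds a barrier of 93.6 kcal/mol in electronic energy above the minimum at the reactant end of the path at ωB97M-V/def2-TZVP//B3LYP-D3(BJ)/def2-SVP in the gas phase. On the height of the climb, the blind forecast of 58.0 kcal/mol for the barrier in electronic energy above the minimum at the reactant end of the path at ωB97M-V/def2-TZVP//B3LYP-D3(BJ)/def2-SVP in the gas phase was 35.6 kcal/mol too low.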